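Here is the problem as it is set. An aldehyde and the simplest imine combine in one step to an amide: `CC(O)(CN)[CH:6]=O.[NH:5]=[CH2:9]>>CC(O)(CN)[C:6](=O)[NH:5][CH3:9]`. We are asked how high the barrier is, and how long C9-H6, N5-C6 and C6-H6 are at the transition state. On the convention: unless something else is named, an energy here is an electronic energy at B3LYP-D3/TZVP in the gas phase, and a barrier is counted from the separate reactants, each as the data set optimised it on its own. The RGD1 data set gives the energies, at B3LYP-D3/TZVP; ours, on the set's geometries, are the bond orders and charges, at B3LYP-D3(BJ)/def2-SVP; the set assigned the saddle point to this reaction with a trained classifier, and it reports no path followed from it at a DFT level.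

Let us read the structures. The reactant `CC(O)(CN)[CH:6]=O` has a formyl carbon, C6, which carries H6, the carbonyl oxygen and a quaternary carbon. That quaternary carbon bears a methyl group, a hydroxyl group and an aminomethyl group. The reactant `[NH:5]=[CH2:9]` is a nitrogen, N5, doubly bonded to a methylene carbon, C9. In the product `CC(O)(CN)[C:6](=O)[NH:5][CH3:9]` we find N5 attached to C6, and C9 has turned into a methyl carbon that holds the former H6. So the bookkeeping is short. N5-C6 forms. C9-H6 forms. C6-H6 breaks. C9-N5 drops to a single bond. The four atoms C6, H6, C9 and N5 make up a ring of four at the saddle point, and the rest of the aldehyde keeps its bonding as drawn.

What would one say from the whiteboard alone? The forecaster reasoned that a hydrogen bridging two carbons, with a nitrogen-carbon bond closing in the same small ring, should suffer from poor orbital overlap. It reasoned that the saturated groups on the quaternary carbon could do little for the developing charges. The forecaster thought the unsubstituted imine should take up the hydrogen at carbon readily and attack acceptably through nitrogen. The forecaster weighed the cost of the tight ring against the gain from a strong amide bond, and it expected the barrier to be high on that balance. For the geometry, the forecaster pictured the hydrogen roughly equidistant from the two carbons. It expected the nitrogen-carbon bond to be long at that point, since it thought that bond should be the less advanced of the two forming bonds.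

Now the height. The calculation gives a barrier in electronic energy at B3LYP-D3/TZVP in the gas phase (above the separate reactants, each as the data set optimised it on its own) that comes to 55.2 kcal/mol. On the barrier: the blind forecast of 38.0 kcal/mol for the barrier in electronic energy at B3LYP-D3/TZVP in the gas phase (above the separate reactants, each as the data set optimised it on its own) came out 17.2 kcal/mol too low. For the balance between the two sides the calculation gives a reaction energy of -42.8 kcal/mol in electronic energy at B3LYP-D3/TZVP in the gas phase (between the molecules of the two sides, each as the data set optimised it on its own). For the way back the calculation gives a reverse barrier in electronic energy at B3LYP-D3/TZVP in the gas phase (above the product as the data set optimised it on its own) that comes to 97.9 kcal/mol.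

Next, where do the four atoms sit? The calculated saddle point has C9-H6 at 1.64 Å and N5-C6 at 1.69 Å and C6-H6 at 1.29 Å at the transition state. So the hydrogen sits nearer to C6 than to C9, whereas the forecaster had pictured it roughly equidistant. On the carbon-hydrogen contact that forms: the forecast of 1.45 Å for C9-H6 came out 0.19 Å too short. On the nitrogen-carbon contact: the forecast of 1.70 Å for N5-C6 came out 0.01 Å too long, which counts as a hit.

How far has each forming bond come? We need a definition before we answer: the charges are IAO charges and the bond orders are of Wiberg's kind, in the IAO basis, at B3LYP-D3(BJ)/def2-SVP on the data set's geometries. In that measure, N5-C6 has made 52% of its change in bond order at the transition state, and C9-H6 has made 29% of its change in bond order. On the two forming bonds: at the transition state, N5-C6 is further along than C9-H6. The forecaster's guess that the nitrogen-carbon bond would be the less advanced of the two did not hold. For the breaking bond, C6-H6 has made 39% of its change in bond order at the transition state. The imine bond is the remaining edge of the ring, and the calculation gives C9-N5 with a bond order of 1.32. On the position of the saddle point as a whole: the transition state is central.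

The answer: a barrier of 55.2 kcal/mol in electronic energy at B3LYP-D3/TZVP in the gas phase (above the separate reactants, each as the data set optimised it on its own); C9-H6 at 1.64 Å and N5-C6 at 1.69 Å and C6-H6 at 1.29 Å at the transition state.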